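`[CH2:9]=[O+:8][O-:7].CSc1ccc([CH:5]=[CH2:2])cc1`

Which bonds have to be made and which broken, and where do C9-C2 and O7-C5 come in? You can read that off the reaction as drawn: `[CH2:9]=[O+:8][O-:7].CSc1ccc([CH:5]=[CH2:2])cc1>>CSc1ccc([C@H:5]2[O:7][O:8][CH2:9][CH2:2]2)cc1`. As drawn, from left to right, this step is a 1,3-dipolar cycloaddition of a carbonyl oxide to an alkene.

On the left you have two molecules. One is the carbonyl oxide, a chain of three atoms: C9, a methylene carbon, is double-bonded to O8, which carries the positive formal charge, and O8 is bonded to O7, which carries the negative one. The other is the alkene: a benzene ring bearing a vinyl group, C5 and C2, with a methylthio group para to it. C5 carries one hydrogen and the benzene ring, and C2 is a methylene end. What is new on the right? C9-C2 forms, and O7-C5 forms. What is gone? C9-O8 drops to a single bond, C2-C5 drops to a single bond, and both formal charges are gone. The product is a single molecule with a saturated five-membered ring made of C5, O7, O8, C9 and C2, two of its members being adjacent oxygens. C5 is a stereocentre in the product, drawn as one configuration.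

All energies are electronic energies in the gas phase; reaction energies are differences between the separate, relaxed molecules of the two sides; both levels are run on one set of geometries, from B3LYP-D3(BJ)/def2-SVP. This step's reaction energy reads -65.5 kcal/mol at B3LYP-D3(BJ)/def2-SVP and -58.6 kcal/mol at B3LYP-D3(BJ)/def2-TZVP, a shift of +6.9 kcal/mol. Among the 241 steps counted for this class, shifts run from +6.5 kcal/mol to +8.1 kcal/mol in eight cases of ten, with a median of +7.1 kcal/mol; this step, one of those counted, lies inside that span. For a further step of this class, the reaction energy at B3LYP-D3(BJ)/def2-TZVP is estimated as the one at B3LYP-D3(BJ)/def2-SVP plus 7.1 kcal/mol, allowing 1.0 kcal/mol, that span's farthest reach from its median; it is the shift's spread that the margin measures: how near either level comes to the true value is another matter. Applied to this step, the rule turns -65.5 kcal/mol into -58.4 kcal/mol (plus 7.1 kcal/mol), where B3LYP-D3(BJ)/def2-TZVP gives -58.6 kcal/mol, 0.2 kcal/mol away, inside the margin. On the same geometries the more reliable ωB97M-V/def2-TZVP gives this step a reaction energy of -70.0 kcal/mol.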